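`F[C:7]([CH:5]=[CH2:2])=[CH2:1].O=C[CH:9]=[CH2:3]`

Six atoms carry every change in this step, and at the saddle point they form a ring of six atoms: C1, C7, C5 and C2 of the fluorinated diene `C=CC(=C)F`, C9 and C3 of the aldehyde `C=CC=O`. Written with labels, the step is `F[C:7]([CH:5]=[CH2:2])=[CH2:1].O=C[CH:9]=[CH2:3]>>O=C[C@H:9]1[CH2:2][CH:5]=[C:7](F)[CH2:1][CH2:3]1`.

Which bonds must change? C2-C9 forms and C1-C3 forms, each joining a methylene end of the diene to one alkene carbon of the aldehyde. C2-C5, C7-C1 and C9-C3 each drop to a single bond. C5-C7 rises to a double bond, and the fluorine stays on C7. The product `O=C[C@H:9]1[CH2:2][CH:5]=[C:7](F)[CH2:1][CH2:3]1` keeps the aldehyde group on C9. The approach is endo, with the diene s-cis.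

Where do the structures come from? The saddle point and the minima on both sides were optimised at B3LYP-D3(BJ)/def2-SVP in the gas phase; every other level named below is a single point on those structures.

How high is the barrier at the level of the optimisation? As a convention, energies are given in electronic energy at B3LYP-D3(BJ)/def2-SVP in the gas phase, unless something else is named, and a barrier is counted from the separated molecules. The climb to the saddle point appears as a barrier in electronic energy above the separated molecules at B3LYP-D3(BJ)/def2-SVP in the gas phase that comes to 10.5 kcal/mol. The way from reactants to product comes out as a reaction energy in electronic energy between the separate, relaxed molecules of the two sides at B3LYP-D3(BJ)/def2-SVP in the gas phase that comes to -45.5 kcal/mol.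

What does the next level say of the same climb? For it the result is a barrier in electronic energy above the separated molecules at B3LYP/6-31G(d)//B3LYP-D3(BJ)/def2-SVP in the gas phase that comes to 18.7 kcal/mol. As for the shift, set against B3LYP-D3(BJ)/def2-SVP, B3LYP/6-31G(d)//B3LYP-D3(BJ)/def2-SVP raises the barrier, counted from the separated molecules, by 8.2 kcal/mol, both in electronic energy in the gas phase. The two sides are separated by a reaction energy in electronic energy between the separate, relaxed molecules of the two sides at B3LYP/6-31G(d)//B3LYP-D3(BJ)/def2-SVP in the gas phase that comes to -37.7 kcal/mol.

And the level that shares this basis set? Here the single points yield a barrier in electronic energy above the separated molecules at M06-2X/6-31G(d)//B3LYP-D3(BJ)/def2-SVP in the gas phase that comes to 13.5 kcal/mol. In the comparison, set against B3LYP-D3(BJ)/def2-SVP, M06-2X/6-31G(d)//B3LYP-D3(BJ)/def2-SVP raises the barrier, counted from the separated molecules, by 3.0 kcal/mol, both in electronic energy in the gas phase. Along with it stands a reaction energy in electronic energy between the separate, relaxed molecules of the two sides at M06-2X/6-31G(d)//B3LYP-D3(BJ)/def2-SVP in the gas phase that comes to -51.1 kcal/mol.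

What of the two levels that differ from each other in basis set alone? One of them returns a barrier in electronic energy above the separated molecules at PBE0-D3(BJ)/def2-SVP//B3LYP-D3(BJ)/def2-SVP in the gas phase that comes to 8.7 kcal/mol, and set against B3LYP-D3(BJ)/def2-SVP, PBE0-D3(BJ)/def2-SVP//B3LYP-D3(BJ)/def2-SVP lowers the barrier, counted from the separated molecules, by 1.8 kcal/mol, both in electronic energy in the gas phase. The other returns a barrier in electronic energy above the separated molecules at PBE0-D3(BJ)/def2-TZVP//B3LYP-D3(BJ)/def2-SVP in the gas phase that comes to 11.5 kcal/mol, and set against B3LYP-D3(BJ)/def2-SVP, PBE0-D3(BJ)/def2-TZVP//B3LYP-D3(BJ)/def2-SVP moves the barrier, counted from the separated molecules, by 1.0 kcal/mol, which counts as about the same, both in electronic energy in the gas phase.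

How high does the remaining level place the saddle point? Its answer is a barrier in electronic energy above the separated molecules at ωB97X-D/def2-SVP//B3LYP-D3(BJ)/def2-SVP in the gas phase that comes to 14.3 kcal/mol. Set against B3LYP-D3(BJ)/def2-SVP, ωB97X-D/def2-SVP//B3LYP-D3(BJ)/def2-SVP raises the barrier, counted from the separated molecules, by 3.8 kcal/mol, both in electronic energy in the gas phase.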